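The hydrogen member: `[CH:3]#[N+:6][CH2-:1].C[CH:5]=[O:2]>>C[C@H:5]1[CH:3]=[N:6][CH2:1][O:2]1`. The methyl member: `C[C:3]#[N+:6][CH2-:1].C[CH:5]=[O:2]>>C[C:3]1=[N:6][CH2:1][O:2][C@H:5]1C`. Taken from left to right as drawn, the one reaction is a 1,3-dipolar cycloaddition of a nitrile ylide to a carbonyl group and so is the other.

One thing separates the two drawings: C3 carries a hydrogen atom in the hydrogen member and a methyl group in the methyl member. On the left-hand side of each reaction stand two molecules, the nitrile ylide and acetaldehyde. In the ylide, C3 is triple-bonded to N6, which is joined to the methylene carbon C1; N6 bears a positive formal charge and C1 a negative one. In acetaldehyde, C5 is double-bonded to O2. The right-hand side is one uncharged molecule with a five-membered ring. Its ring atoms are C3, N6, C1, O2 and C5. In both members the new bonds are C3-C5 and C1-O2. C5-O2 drops to a single bond. The triple bond at C3 is a double bond to N6 on the right-hand side. No drawn bond breaks. The changed group sits directly on C3 on both sides, and C3 is an atom whose bonds change.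

The same structures, optimised at B3LYP-D3(BJ)/def2-SVP, are used for both kinds of energy, and the harmonic frequencies come from that level; a difference of 1.0 kcal/mol or less is too close to call; above that, the lower reaction energy is the more negative or less positive one; the four reaction energies are computed at B3LYP-D3(BJ)/def2-SVP for the gas phase; for both members the reaction energy is taken between the separate, relaxed molecules of the two sides, right-hand side less left-hand side; in the free energies the temperature is 298.15 K and each molecule is an ideal gas at 1 atm; where two molecules become one, the free motion of two is traded for vibration in one, and the entropy so lost puts the reaction energy in free energy above the electronic one. The hydrogen member's reaction energy in electronic energy amounts to -54.5 kcal/mol, the methyl member's to -56.6 kcal/mol; the two differ by 2.1 kcal/mol, with the methyl member the lower. The reaction energies in free energy are -35.5 kcal/mol (the hydrogen member) and -37.2 kcal/mol (the methyl member); the methyl member's reaction energy is the lower of the two, by 1.7 kcal/mol. Subtracting the hydrogen member's reaction energy from the methyl member's gives the energy of a formal exchange: the methyl member's reaction forwards, the hydrogen member's backwards. The step from electronic energy to free energy changes the reaction energy of the hydrogen member by +19.0 kcal/mol and that of the methyl member by +19.4 kcal/mol; with its sign, the difference is -2.1 kcal/mol before and -1.7 kcal/mol after the change, 0.4 kcal/mol apart. In this class, where 35 pairs of 33 reactions are counted, the median shift of a reaction energy is 19.6 kcal/mol in size, the median change of a difference 0.6 kcal/mol; eight in ten differences change by 0.8 kcal/mol or less; for the 25 pairs that can be ranked in electronic energy, the ranking in free energy is the same in 19, reversed in none and too close to call in 6; that count includes this pair. Looking ahead to the next pair of this class, take the difference as it stands in electronic energy and use that value in free energy: eight pairs out of ten stay within 0.8 kcal/mol; the ranking is kept in 19 of 25 ranked pairs; one reaction energy alone shifts by 19.6 kcal/mol in the median, at least double the 0.6 kcal/mol of a difference; the counts compare one setting with the other and give no verdict on the harmonic treatment. Held against that rule, this pair's difference changes by 0.4 kcal/mol, within the rule's 0.8 kcal/mol; the ranking is the same both times: the methyl member lies lower in electronic energy and in free energy.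

How often such an estimate holds was counted on some computed cases of the class; for further cases it may hold less often.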